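What changes in each of these two reactions, and what does the calculation find when the two are set side by side?

The first reaction is drawn as `C[C:12](O)=[O:4].[H]/[N:13]=[C:10](/C)N>>C[C@@:12]1(O)[O:4][C@:10](C)(N)[NH:13]1`, and the second reaction as `C/[CH:14]=[CH:2]\[NH2:7].[H]/[N:1]=[N:9]\O>>[H]/[N:7]=[CH:2]/[CH:14](C)[N:9](O)[NH2:1]`.

Take the first reaction. It starts from acetic acid, `C[C:12](O)=[O:4]`, and acetamidine, `[H]/[N:13]=[C:10](/C)N`. The acid carbon C12 carries a methyl group, a hydroxyl group and a double bond to O4. The amidine carbon C10 carries a methyl group, an amino group and a double bond to N13, and N13 bears a hydrogen. Each partner brings a double bond between carbon and a heteroatom, and the new connections run crosswise between them. C12-N13 forms, and O4-C10 forms. C12-O4 drops to a single bond, and C10-N13 drops to a single bond. The reacting atoms form a ring of four atoms at the transition state, and the product keeps that ring, with O4 and N13 as its heteroatoms and C12 and C10 between them. Each partner contributes two ring atoms: C12 and O4 come from the acid, C10 and N13 from the amidine. Read along the drawing, C12 stops being the carbon of a carboxyl group and C10 stops being the carbon of an amidine. Each of them ends with four single bonds, and both are drawn as stereocentres. C12 still holds its methyl and hydroxyl groups, C10 still holds its methyl and amino groups, and every hydrogen stays on the atom that carried it at the start.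

All barriers here stand at ωB97M-V/def2-TZVP on geometries from B3LYP-D3(BJ)/def2-SVP in the gas phase; each barrier is counted from the separated molecules. Temperature 298.15 K; zero-point and thermal terms from a frequency calculation at B3LYP-D3(BJ)/def2-SVP. The barrier of the first reaction, kind by kind, in kcal/mol: 38.1 (electronic energy), 39.3 (with zero-point energy), 38.3 (enthalpy), 52.5 (free energy, harmonic, 1 atm), 50.6 (free energy, low modes after Grimme, 1 M).

The second reaction starts from an enamine, `C/[CH:14]=[CH:2]\[NH2:7]`, and a molecule with a nitrogen-nitrogen double bond, `[H]/[N:1]=[N:9]\O`. In the enamine, C14 bears a methyl group and is double-bonded to C2, and C2 bears the amino nitrogen N7, which holds H7. In its partner, N1 bears a hydrogen and N9 bears a hydroxyl group, with the double bond between these two nitrogens. C14-N9 forms, and H7-N1 forms. N7-H7 breaks. N7-C2 rises to a double bond, C2-C14 drops to a single bond, and N9-N1 drops to a single bond. The reacting atoms form a ring of six atoms at the transition state, running through H7, N7, C2, C14, N9 and N1. The enamine contributes four of these atoms and its partner the other two. An imine now stands where the enamine stood: N7, with its remaining hydrogen, is double-bonded to C2. C14 holds its methyl group, C2 and N9. N9 holds its hydroxyl group and N1, and N1 has become an amino nitrogen that carries the former H7 beside its own hydrogen. The product is an open chain running from N7 through C2 and C14 to N9 and N1.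

The second reaction's barrier in kcal/mol: electronic energy 38.8; with zero-point energy 38.9; enthalpy 37.8; free energy (harmonic, 1 atm) 51.5; free energy (low modes after Grimme, 1 M) 49.6.

Moving the standard state from 1 atm to 1 M lowers both free-energy barriers by 1.9 kcal/mol at 298.15 K (RT ln 24.46): in each reaction two molecules become one saddle point. The low modes' treatment after Grimme moves the first reaction's barrier by 0.0 and the second's by 0.0 kcal/mol in the last step, apart from the standard state.

Back at the drawings, each reaction pairs a double bond of one partner with a double bond of the other. Each builds a new bond between carbon and a heteroatom. In both, the methyl groups and the hydroxyl group stay on the atoms that carried them. The ring of reacting atoms holds four atoms in the first reaction and six in the second. The first product is a closed ring with every bond single, and the second is an open chain that holds a double bond between carbon and nitrogen. The partners differ as well: an acid and an amidine in the first reaction, an enamine and a nitrogen-nitrogen double bond in the second. Placed next to each other as drawn, in the second reaction a hydrogen is among the atoms whose bonds form or break, in the first reaction none is; both start from two molecules and end as one; the two are paired because their electronic barriers lie within 5.0 kcal/mol, their heavy atoms within three, they share no molecule and are not of one class.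

The two barriers lie within 1.0 kcal/mol of each other at both ends of the series, in electronic energy and in free energy (low modes after Grimme, 1 M). Step by step, the first reaction's barrier less the second's changes by +1.1 with zero-point energy, by +0.1 on the way to enthalpy, by +0.5 on the way to free energy and by 0.0 kcal/mol in the last step: together +1.7 kcal/mol, from -0.7 kcal/mol in electronic energy to +1.0 kcal/mol in free energy (low modes after Grimme, 1 M); a plus raises the first reaction's barrier against the second's. Of the four steps zero-point energy moves the gap most; among pairs of this kind (a hydrogen at the changing bonds in one reaction alone; both from two molecules to one) chosen as this one is, computed alike, in which one step leads at all, it is that step in 57 of every 100. Adding zero-point energy moves the second reaction's barrier by +0.1 and the first reaction's by +1.2 kcal/mol: the second reaction's step is the lower.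

In the second reaction, N7-H7 breaks at the amino end of the enamine, on the nitrogen attached to C2.

As drawn, the first reaction starts with ten bonds to hydrogen, the second with nine. The first reaction has ten modes above 2,500 cm-1 in the two separate molecules and ten at the saddle point; the second has nine and eight; in both the first count equals the number of bonds to hydrogen atoms; in the second reaction one bond to hydrogen breaks, N7-H7, and one such mode is missing at the saddle point; in the first reaction none breaks and none is missing. The modes above 2,500 cm-1 move the first reaction's barrier by +0.2 and the second's by -5.3 kcal/mol: the second reaction's part is the lower; all other modes together move the first's by +1.0 and the second's by +5.4 kcal/mol. In the second reaction all other modes together give back about what the modes above 2,500 cm-1 take. As in 67 of 100 pairs of this kind, the reaction with a hydrogen among the atoms whose bonds form or break has the lower zero-point step; this share is counted over all pairs of the kind, and asks only which zero-point step is the lower.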